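On the board we have `C[N:2]([C:9](C(F)F)=[O:6])[SiH:5](C)C`, the difluoromethyl member. N2 carries a methyl group and Si5, and Si5 itself carries two methyl groups and one hydrogen. C9 sits beside N2, holds O6 by a double bond and carries the difluoromethyl group. Its partner is `C[N:2]([C:9](c1cccc(Cl)c1)=[O:6])[SiH:5](C)C`, the 3-chlorophenyl member, with the same atoms around N2 and Si5 and a chlorinated ring on C9 in place of the difluoromethyl group.

We draw the step for the first of them: `C[N:2]([C:9](C(F)F)=[O:6])[SiH:5](C)C>>C/[N:2]=[C:9](\C(F)F)[O:6][SiH:5](C)C`. Si5-O6 forms and Si5-N2 breaks, while N2-C9 rises to a double bond and C9-O6 drops to a single bond. The 3-chlorophenyl member goes through the same changes of bonds. The varied group therefore stands on C9, the atom between N2 and O6, and C9 has no bond to Si5 on either side of the arrow.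

What would the structures alone lead us to think? The forecaster pictured a spread of negative charge over N2, C9 and O6 at the transition state. The forecaster reasoned that the ring would conjugate with the carbonyl in the reactant and that this conjugation would be partly given up on the way to the transition state. The difluoromethyl group should pull electron density from C9 and support the negative charge, with no conjugation to give up. The forecaster concluded that the difluoromethyl member would have the lower barrier, and it expected a real gap between the two.

Energies come in here: barriers are counted from the reactant at its lowest located minimum; unless something else is named they are given in electronic energy, in the gas phase, at ωB97M-V/def2-TZVP//B3LYP-D3(BJ)/def2-SVP. The blind forecast that the difluoromethyl member would have the lower barrier does not hold: the barrier in electronic energy above the reactant at its lowest located minimum at ωB97M-V/def2-TZVP//B3LYP-D3(BJ)/def2-SVP in the gas phase for the 3-chlorophenyl member, 12.9 kcal/mol, is lower than that for the difluoromethyl member, 16.4 kcal/mol. On the size of the gap between the two members, the blind forecast of 2.0 kcal/mol for the gap by which the difluoromethyl member would lie below the other, both barriers taken in electronic energy above the reactant at its lowest located minimum at ωB97M-V/def2-TZVP//B3LYP-D3(BJ)/def2-SVP in the gas phase, came out 5.5 kcal/mol too large. We write the difference on the board for the change on C9: the barrier in electronic energy above the reactant at its lowest located minimum at ωB97M-V/def2-TZVP//B3LYP-D3(BJ)/def2-SVP in the gas phase of the 3-chlorophenyl member lies 3.5 kcal/mol below that of the difluoromethyl member.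

Now we turn to the two saddle points, with one convention noted beside them: by bond order is meant the Wiberg bond order in the IAO basis, at B3LYP-D3(BJ)/def2-SVP. The transition state is central in both members. What about the new Si5-O6 bond in each member, and then the departing Si5-N2 bond? The two members are about the same in the mean share of their change in bond order that the two forming and breaking bonds have made, the share of its change in bond order that Si5-O6 has made, the share of its change in bond order that Si5-N2 has made and the synchronicity, all at the transition state.

Where does the step end, once the silicon sits on O6 in `C/N=C(/O[SiH](C)C)C(F)F` and in `C/N=C(/O[SiH](C)C)c1cccc(Cl)c1`? The reaction energy in electronic energy between the separate, relaxed molecules of the two sides at ωB97M-V/def2-TZVP//B3LYP-D3(BJ)/def2-SVP in the gas phase for the difluoromethyl member, 2.7 kcal/mol, and that for the 3-chlorophenyl member, 1.9 kcal/mol, are about the same. Last on the board stand the two barriers from the method that supplied the geometries: the barrier in electronic energy above the reactant at its lowest located minimum at B3LYP-D3(BJ)/def2-SVP in the gas phase for the difluoromethyl member, 18.4 kcal/mol, is higher than that for the 3-chlorophenyl member, 14.4 kcal/mol.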